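The question is which bonds change in the step `CC(C)O[C:9](=[O:8])[CH:7]=[C:3]=[O:1].C1COC([CH:4]=[O:6])O1>>CC(C)O[C:9]1=[CH:7][C:3](=[O:1])[O:6][C@@H:4](C2OCCO2)[O:8]1` and how high its barrier is.

In `CC(C)O[C:9](=[O:8])[CH:7]=[C:3]=[O:1]` the ketene carbon C3 carries O1 by a double bond and C7 by a double bond. C7 bears one hydrogen and the ester carbon C9, and C9 carries the carbonyl oxygen O8 and an isopropoxy oxygen. In `C1COC([CH:4]=[O:6])O1` the aldehyde carbon C4 carries O6 by a double bond, one hydrogen and a dioxolane ring, attached through the ring carbon that stands between the two ring oxygens. The step drawn here, read from left to right, is a [4+2] cycloaddition of an alpha-oxoketene with a carbonyl compound to a 1,3-dioxin-4-one.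

The atoms O8, C9, C7 and C3 make up the chain of four in the oxoketene, and C4 and O6 are the two atoms of the aldehyde that join its ends. Two bonds form: O8-C4 links the ester oxygen to the aldehyde carbon, and C3-O6 links the ketene carbon to the aldehyde oxygen. C4-O6 drops to a single bond, O8-C9 drops to a single bond, and C7-C3 drops to a single bond, while C9-C7 rises to a double bond.

The product `CC(C)O[C:9]1=[CH:7][C:3](=[O:1])[O:6][C@@H:4](C2OCCO2)[O:8]1` has one new ring of six atoms, and the dioxolane ring remains attached to it. C4 now bears O6, O8, its hydrogen and the dioxolane ring. C3 bears O6 and the carbonyl oxygen O1, and C9 bears O8 and the isopropoxy oxygen.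

Both barriers are electronic energies in the gas phase, counted from the complex of the two partners, on geometries from B3LYP-D3(BJ)/def2-SVP. A complex of the two molecules lies 9.8 kcal/mol below them at B3LYP-D3(BJ)/def2-SVP, and the saddle point 5.2 kcal/mol below them: counted from the separated molecules the barrier would be negative, so the barriers here count from the complex. The depth of the complex is no sharp number here: in a double-zeta basis close partners borrow each other's basis functions, and that lowers both the complex and the transition state by a few kcal/mol against the separated molecules. +3.2 kcal/mol: by so much this step's barrier moves from B3LYP-D3(BJ)/def2-SVP, 4.6 kcal/mol, to ωB97M-V/def2-TZVP, 7.8 kcal/mol. Over 248 steps of the class, computed alike, that change has a median of +3.2 kcal/mol; its middle eight tenths run from +2.1 kcal/mol to +3.8 kcal/mol: this step lies inside that span. A next step of this class computed alike: its barrier at B3LYP-D3(BJ)/def2-SVP plus the class's median, give or take 1.1 kcal/mol, is what to expect at ωB97M-V/def2-TZVP: it held in eight of ten or more of these steps. For this step too the sum came within the allowance: 7.8 kcal/mol, 0.0 kcal/mol from its barrier at ωB97M-V/def2-TZVP; taken as it is, the barrier at B3LYP-D3(BJ)/def2-SVP misses that at ωB97M-V/def2-TZVP by 3.2 kcal/mol; this step is one of the 248 steps counted.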